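`C=CC[N+:4](=[CH2:9])[O-:1].O=C/[CH:6]=[CH:5]/C(F)(F)F>>C=CC[N:4]1[CH2:9][C@H:6](C=O)[C@@H:5](C(F)(F)F)[O:1]1`

`CC[N+:4](=[CH2:9])[O-:1].O=C/[CH:6]=[CH:5]/C(F)(F)F>>CC[N:4]1[CH2:9][C@@H:6](C=O)[C@H:5](C(F)(F)F)[O:1]1`

Taken from left to right as drawn, each of the two reactions is a 1,3-dipolar cycloaddition of a nitrone to an alkene.

A single group separates the two reactions: the allyl member carries an allyl group on N4, and the ethyl member carries an ethyl group at that position. The left-hand side of each reaction holds two separate molecules. One is the nitrone, in which N4 bears a formal positive charge and is bonded to O1, which bears the negative charge, and by a double bond to the methylene carbon C9. The other, common to both members, is an alkene with a double bond between C6, which bears a formyl group, and C5, which bears a trifluoromethyl group. The right-hand side of each reaction holds one molecule, with a five-membered ring of N4, C9, C6, C5 and O1. For both members, the same two bonds are new on the right-hand side: C9-C6 and O1-C5. C9-N4 drops to a single bond, C6-C5 drops to a single bond, and the formal charges on N4 and O1 are gone. The varied group stands directly on N4 on both sides, as a substituent of the nitrone on the left and of the ring nitrogen on the right. N4 is itself an atom whose bonding changes, and it is next to C9 and O1, which each gain a new bond.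

The same structures, those optimised at B3LYP-D3(BJ)/def2-SVP, are used at both levels; a reaction energy is, for both members, the difference between the separate, relaxed molecules of the two sides, left-hand side subtracted from right-hand side; lower means more negative or less positive, and a lower member is named only where the two differ by more than 1.0 kcal/mol; the four reaction energies are electronic energies, computed for the gas phase.

Taken at B3LYP-D3(BJ)/def2-SVP, the reaction energy is -32.2 kcal/mol in the allyl member's case and -31.2 kcal/mol in the ethyl member's: a difference of 1.0 kcal/mol, too close to call.

The reaction energies at B3LYP-D3(BJ)/def2-TZVP are -23.3 kcal/mol (the allyl member) and -22.2 kcal/mol (the ethyl member); the allyl member's reaction energy is the lower of the two, by 1.1 kcal/mol.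

The difference, the ethyl member's reaction energy less the allyl member's, is what a formal exchange would cost or give: the ethyl member's reaction forwards together with the allyl member's backwards.

The step from B3LYP-D3(BJ)/def2-SVP to B3LYP-D3(BJ)/def2-TZVP changes the reaction energy of the allyl member by +8.9 kcal/mol and that of the ethyl member by +9.0 kcal/mol: the difference goes from +1.0 kcal/mol to +1.1 kcal/mol, a change of 0.1 kcal/mol.

In this class, where 542 pairs of 654 reactions are counted, a reaction energy shifts by 7.4 kcal/mol in the median, a difference by 0.6 kcal/mol (sizes only); eight in ten differences change by 1.2 kcal/mol at most; a lower member can be named at B3LYP-D3(BJ)/def2-SVP in 389 pairs: at B3LYP-D3(BJ)/def2-TZVP the same member is lower in 358, the other in none, and the call is too close in 31; this pair is one of the pairs counted for the class.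

For a pair of the class that was not counted, take the difference as it stands at B3LYP-D3(BJ)/def2-SVP and use that value at B3LYP-D3(BJ)/def2-TZVP: eight pairs out of ten stay within 1.2 kcal/mol; the ranking is kept in 358 of 389 ranked pairs; a difference changes by 0.6 kcal/mol in the median, a reaction energy on its own shifts by 7.4 kcal/mol: at least twice as much; the accuracy of either level is not what these counts test.

This pair: a change of 0.1 kcal/mol in the difference, within the 1.2 kcal/mol that covers eight pairs in ten; no ranking can be given at B3LYP-D3(BJ)/def2-SVP; at B3LYP-D3(BJ)/def2-TZVP the allyl member is the lower.

How often such an estimate holds was counted on some computed cases of the class; for further cases it may hold less often.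

On the same geometries the more reliable ωB97M-V/def2-TZVP gives reaction energies of -35.2 kcal/mol for the allyl member and -34.1 kcal/mol for the ethyl member.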